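As drawn, the dipole `C/[N+:9]([CH2-:2])=[CH:1]/C` has a methyl group on the terminal carbon C1, a methylene end at C2 and a methyl group on the middle atom N9. The alkene `CO[CH:5]=[CH2:6]` has a methoxy group on C5 and a methylene end at C6. Each partner thus brings one substituted and one unsubstituted reacting carbon. Two new carbon-carbon bonds must form between these four carbons, closing a ring of five atoms with N9 in it, and C5-C6 and C1-N9 each drop to a single bond. The ends can pair in two ways. In `C/[N+:9]([CH2-:2])=[CH:1]/C.CO[CH:5]=[CH2:6]>>CO[C@H:5]1[C@H:1](C)[N:9](C)[CH2:2][CH2:6]1`, C1-C5 and C2-C6 form, joining the two substituted carbons; these are the substituted carbons bonded paths. In `C/[N+:9]([CH2-:2])=[CH:1]/C.CO[CH:5]=[CH2:6]>>CO[C@@H:5]1[CH2:2][N:9](C)[C@H:1](C)[CH2:6]1`, C1-C6 and C2-C5 form, and the two substituted carbons stay apart. Each pairing goes by two names, endo and exo, with methoxy as the reference group, and that makes four paths from the same starting structures. The bonded pairing leads to `CO[C@@H]1CCN(C)[C@H]1C` on its endo path and `CO[C@H]1CCN(C)[C@H]1C` on its exo path. The apart pairing leads to `CO[C@H]1C[C@H](C)N(C)C1` on its endo path and `CO[C@H]1C[C@@H](C)N(C)C1` on its exo path.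

From these structures the forecaster reasoned that the methoxy group would make C6 the nucleophilic end of the alkene. It thought that the methyl group on C1 would make that terminus less electrophilic, and that C2 would be the more electrophilic end. The first contact was expected at C2-C6, with C1-C5 expected to trail behind it. The forecaster expected that this electronic preference would give the bonded paths lower barriers than the apart paths. It reasoned that the exo arrangement would keep the methoxy group away from the nitrogen methyl, and that exo would lie below endo within each pairing. The forecaster expected that the barriers would rise from the exo substituted carbons bonded path through the endo substituted carbons bonded path and the exo substituted carbons apart path to the endo substituted carbons apart path.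

Unless something else is named, an energy here is an electronic energy at ωB97M-V/def2-TZVP on geometries from B3LYP-D3(BJ)/def2-SVP in the gas phase and a barrier is counted from the separated molecules. For the sequence of the four barriers, the blind forecast that the barriers would rise in the order the exo substituted carbons bonded path, the endo substituted carbons bonded path, the exo substituted carbons apart path and the endo substituted carbons apart path stays open: the calculation does not settle it: in rising order of the barrier in electronic energy above the separated molecules at ωB97M-V/def2-TZVP//B3LYP-D3(BJ)/def2-SVP in the gas phase: the endo substituted carbons bonded path, 4.6 kcal/mol, and the exo substituted carbons apart path, 4.7 kcal/mol, and the exo substituted carbons bonded path, 5.4 kcal/mol, and the endo substituted carbons apart path, 5.5 kcal/mol, about the same.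

Each transition state holds a ring of five reacting atoms, and the two forming bonds can be followed there path by path. Bond orders are Wiberg bond orders in the IAO basis, at B3LYP-D3(BJ)/def2-SVP. The bonded pairing comes in with its endo member: C1-C5 has made 26% of its change in bond order at the transition state of the endo substituted carbons bonded path, and C2-C6 has made 28% of its change in bond order. C2-C6 and C1-C5 are about equally far along at the transition state of the endo substituted carbons bonded path. Its exo member has the same two bonds: C1-C5 has made 24% of its change in bond order at the transition state of the exo substituted carbons bonded path, and C2-C6 has made 30% of its change in bond order. The apart pairing brings C1-C6 and C2-C5 into play. C1-C6 has made 28% of its change in bond order at the transition state of the exo substituted carbons apart path, and C2-C5 has made 26% of its change in bond order. At the transition state of the exo substituted carbons apart path, C1-C6 and C2-C5 are about equally far along. The same two labels serve its endo member: C1-C6 has made 28% of its change in bond order at the transition state of the endo substituted carbons apart path, and C2-C5 has made 27% of its change in bond order. At the transition state of the endo substituted carbons apart path, C1-C6 and C2-C5 are about equally far along. As for the place on the reaction path, the transition state is early in all four paths. On how evenly the two new bonds advance, in rising order of the synchronicity at the transition state: the exo substituted carbons bonded path, 0.90; the exo substituted carbons apart path, 0.96, and the endo substituted carbons bonded path, 0.97, and the endo substituted carbons apart path, 0.98, about the same.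

The products come next. Closing the ring gives a reaction energy of -68.4 kcal/mol in electronic energy between the separate, relaxed molecules of the two sides at ωB97M-V/def2-TZVP//B3LYP-D3(BJ)/def2-SVP in the gas phase on the endo substituted carbons bonded path. Beside it stands a reaction energy of -67.2 kcal/mol in electronic energy between the separate, relaxed molecules of the two sides at ωB97M-V/def2-TZVP//B3LYP-D3(BJ)/def2-SVP in the gas phase on the exo substituted carbons bonded path. The calculation also has a reaction energy of -67.7 kcal/mol in electronic energy between the separate, relaxed molecules of the two sides at ωB97M-V/def2-TZVP//B3LYP-D3(BJ)/def2-SVP in the gas phase on the exo substituted carbons apart path. The remaining path comes to a reaction energy of -68.1 kcal/mol in electronic energy between the separate, relaxed molecules of the two sides at ωB97M-V/def2-TZVP//B3LYP-D3(BJ)/def2-SVP in the gas phase on the endo substituted carbons apart path.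

Two of the paths deserve a second look with the functional used for the geometries. One has a barrier of 0.9 kcal/mol in electronic energy above the separated molecules at B3LYP-D3(BJ)/def2-SVP in the gas phase on the endo substituted carbons bonded path. The other shows a barrier of 1.4 kcal/mol in electronic energy above the separated molecules at B3LYP-D3(BJ)/def2-SVP in the gas phase on the exo substituted carbons apart path.

Back with the main energies, the four paths span a range of 0.9 kcal/mol between the lowest and the highest value of the barrier in electronic energy above the separated molecules at ωB97M-V/def2-TZVP//B3LYP-D3(BJ)/def2-SVP in the gas phase in the series. Within the bonded pairing, the barrier in electronic energy above the separated molecules at ωB97M-V/def2-TZVP//B3LYP-D3(BJ)/def2-SVP in the gas phase of the exo substituted carbons bonded path and that of the endo substituted carbons bonded path lie 0.8 kcal/mol apart, which counts as about the same. Between the two endo paths, the barrier in electronic energy above the separated molecules at ωB97M-V/def2-TZVP//B3LYP-D3(BJ)/def2-SVP in the gas phase of the endo substituted carbons bonded path and that of the endo substituted carbons apart path lie 0.9 kcal/mol apart, which counts as about the same. Across pairing and shape at once, the barrier in electronic energy above the separated molecules at ωB97M-V/def2-TZVP//B3LYP-D3(BJ)/def2-SVP in the gas phase of the exo substituted carbons apart path and that of the endo substituted carbons bonded path lie 0.1 kcal/mol apart, which counts as about the same. The endo substituted carbons bonded path and the exo substituted carbons apart path lie too close to name a winner.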